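Which bonds have to be made and which broken, atom by atom, when this pair reacts: `Fc1ccc([N:6]=[N+:8]=[N-:3])cc1.C/[CH:9]=[CH:1]/C=O>>C[C@@H:9]1[N:3]=[N:8][N:6](c2ccc(F)cc2)[C@H:1]1C=O`?

The step drawn here, read from left to right, is a 1,3-dipolar cycloaddition of an azide to an alkene. Two bonds form: N6-C1 and N3-C9. No atom leaves its partner, and no bond breaks as drawn. What gives way is bond order: N6-N8 drops to a single bond, and C1-C9 drops to a single bond as well.

Now take the molecules one at a time. The azide is para-fluorophenyl azide, `[N-:3]=[N+:8]=[N:6]c1ccc(F)cc1`: a chain of three nitrogens, N6, N8 and N3, with N6 bonded to a benzene ring that carries fluorine at the opposite position. N8 bears the formal positive charge and N3 the formal negative charge. Its partner, `C/[CH:9]=[CH:1]/C=O`, is crotonaldehyde. C1 and C9 are the two carbons of its double bond, each with one hydrogen; C1 carries the aldehyde group and C9 a methyl group, and these two groups stand trans across C1-C9.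

Read the new bonds against those substituents: the aryl-bearing N6 joins the aldehyde-bearing C1, and the terminal N3 joins the methyl-bearing C9. The product, `C[C@@H:9]1[N:3]=[N:8][N:6](c2ccc(F)cc2)[C@H:1]1C=O`, has a ring of five atoms, N6, N8, N3, C9 and C1, with a double bond between N3 and N8, no formal charges, and a stereocentre at each of C1 and C9. At the saddle point the reacting atoms form a ring of five atoms, and the carbonyl group on C1 is s-trans, with its oxygen on the side of its bond to C1 away from the double bond C1-C9.

A barrier is counted from the separated molecules; every barrier here is an electronic energy at B3LYP-D3(BJ)/def2-SVP; no structure was relaxed in a solvent model: each such model acts on the gas-phase geometries as they are. From the gas phase to a conductor-like polarizable continuum model of toluene this step's barrier goes from 13.6 kcal/mol to 14.6 kcal/mol; that makes a shift of +1.0 kcal/mol. Across the 759 steps counted in this class, the shifts centre on a median of +0.9 kcal/mol, with eight of ten inside +0.4 kcal/mol to +1.6 kcal/mol; this step, itself counted, lies within that span. For a further step that belongs to this class, its barrier in the gas phase plus 0.9 kcal/mol stands for the one in the conductor-like model of toluene, plus or minus 0.7 kcal/mol, the span's greatest distance from the median; the margin speaks of the shift alone and leaves open whether the continuum model is right; the margin of this class is larger than half of its median shift (0.7 kcal/mol against 0.9 kcal/mol): in eight of ten counted steps the barrier shifts the same way, by +0.4 kcal/mol at one end and +1.6 kcal/mol at the other. With this step's own numbers the rule reads 13.6 kcal/mol plus 0.9 kcal/mol, or 14.5 kcal/mol; the calculation in the conductor-like model of toluene gives 14.6 kcal/mol, a distance of 0.1 kcal/mol, inside the margin; had nothing been added, 1.0 kcal/mol would lie between the two.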